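`C[Si-:2](C)[S@H+:8]Cc1ccc(Br)cc1`

Two methyl groups sit on Si2 and a benzyl group sits on S8, with bromine para to the methylene carbon on its ring: `C[Si-:2](C)[S@H+:8]Cc1ccc(Br)cc1>>C[SiH:2](C)[S:8]Cc1ccc(Br)cc1`. As drawn, from left to right, this step is a shift of a hydrogen from sulfur to silicon in the Lewis adduct of a silylene with a single thiol molecule, the second half of the insertion into the S-H bond, computed in the gas phase. Left side, `C[Si-:2](C)[SH+:8]Cc1ccc(Br)cc1`: formal minus on Si2, formal plus on S8, the two charges on directly bonded atoms. Si2 has three neighbours here, the two methyl carbons and S8, and carries no hydrogen. S8 also has three: Si2, the methylene carbon and H8. Right side, `C[SiH:2](C)[S:8]Cc1ccc(Br)cc1`: no formal charges anywhere. Both structures are neutral overall. Two bonds change as drawn. The Si2-H8 bond forms, giving Si2 four neighbours. The S8-H8 bond breaks, leaving S8 with two, Si2 and the methylene carbon. The old and new partners of H8 are bonded to each other on both sides of the arrow. The methylene carbon stands between S8 and the six-membered ring, and the ring has no direct bond to either Si2 or S8. All barriers rest on electronic energies from B3LYP-D3(BJ)/def2-SVP; a barrier is counted from the reactant at its lowest located minimum; the structures are the gas-phase ones throughout, and a solvent model is laid on them in single-point calculations. From the gas phase to a conductor-like polarizable continuum model of toluene this step's barrier goes from 11.7 kcal/mol to 13.2 kcal/mol, and the shift is +1.5 kcal/mol. Across the 141 steps counted in this class, the barrier shifts by a median of +2.0 kcal/mol, in eight of ten steps by +1.5 kcal/mol to +2.4 kcal/mol; this step, itself not counted, lies at the lower edge of that span. Where a further step of this class comes in, add 2.0 kcal/mol to its barrier in the gas phase to estimate the one in the conductor-like model of toluene, the margin being 0.5 kcal/mol, the farthest that the span runs from its median; the margin is as wide as the shift scatters in the class and says nothing of a model's accuracy. On the present step 11.7 kcal/mol plus 2.0 kcal/mol comes out at 13.7 kcal/mol; in the conductor-like model of toluene the calculation finds 13.2 kcal/mol; the two lie 0.5 kcal/mol apart, inside the margin; with nothing added the gap would be 1.5 kcal/mol.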